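Question: follow the addition of `C=[CH:3][NH2:2]` to `N[CH:5]=[O:6]`, which gives `C=COC(N)N`, along its path, and say where the transition state lies, in which sequence the bonds change and how high the barrier is.

Answer. Two bonds have to be made and one has to be broken. C5-N2 forms between the carbonyl carbon of `N[CH:5]=[O:6]` and the amino nitrogen of `C=[CH:3][NH2:2]`. O6-C3 forms between the carbonyl oxygen and the vinyl carbon that carries the amino group. N2-C3 breaks, so the amino group leaves the vinyl carbon and ends on C5, while the oxygen takes its place on C3. C5-O6 drops to a single bond, as the drawn product `C=[CH:3][O:6][CH:5](N)[NH2:2]` shows. The whole change is `N[CH:5]=[O:6].C=[CH:3][NH2:2]>>C=[CH:3][O:6][CH:5](N)[NH2:2]`. The four reacting atoms, N2, C3, O6 and C5, make up a ring of four atoms at the transition state.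

Three things are open. Do the bonds change all at once or in a sequence? Where on the path does the transition state lie? How high is the barrier?

Two conventions are needed for the walk along the path. For the energies, the level is B3LYP-D3(BJ)/def2-SVP in the gas phase and the energies are given in electronic energy, unless something else is named; a barrier is counted from the complex of the two partners. For the bonds, by bond order is meant the Wiberg bond order in the IAO basis, by charge the IAO charge.

The place to look on the reactant side of the path is the contact between the amino nitrogen and the carbonyl carbon, set against the two bonds at C3. In the calculation, 24% into the stretch of the path in which the bonds change, the electronic energy at B3LYP-D3(BJ)/def2-SVP in the gas phase stands at 39.3 kcal/mol above the complex of the two partners; C5-N2 is 1.90 Å long (bond order 0.32), O6-C3 is 2.29 Å long (0.03), N2-C3 is 1.43 Å long (1.04).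

How do the bonds at C3 stand further on, once the top has been passed? The lengths to watch are those from C3 to its old partner N2 and to its new partner O6. On the product side of the path, 76% into that stretch the energy stands at 67.4 kcal/mol; C5-N2 is 1.48 Å long (bond order 0.93), O6-C3 is 1.59 Å long (0.77), N2-C3 is 1.83 Å long (0.42).

Between these two points lies the top of the path. As for its place, the transition state comes at 65% of the stretch of the path in which the bonds change. Read by the bonds, judged by how far the bond changes have come, the transition state is late.

Now the sequence. For the two new bonds the computed path is clear: along the path C5-N2 changes before O6-C3. For the bond that is given up, along the path N2-C3 lags behind C5-N2. As to the number of stages, the path has a single stage.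

What remains is the height of the climb. The top of the path corresponds to a barrier of 73.2 kcal/mol in electronic energy above the complex of the two partners at B3LYP-D3(BJ)/def2-SVP in the gas phase. An energy at the second level on the same geometries yields a barrier of 68.4 kcal/mol in electronic energy above the complex of the two partners at ωB97M-V/def2-TZVP//B3LYP-D3(BJ)/def2-SVP in the gas phase.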